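`[CH2:5]=[N+:6]=[N-:4].C[C:3]1=[CH:2]C(=O)OC1=O`

The ring to watch has five atoms, C5, N6, N4, C2 and C3, and it is closed only on the product side of this reaction: `[CH2:5]=[N+:6]=[N-:4].C[C:3]1=[CH:2]C(=O)OC1=O>>C[C@:3]12C(=O)OC(=O)[C@H:2]1[N:4]=[N:6][CH2:5]2`. The step drawn here, read from left to right, is a 1,3-dipolar cycloaddition of a diazo compound to an alkene. On the left stand two molecules. One is diazomethane, a chain of three heavy atoms: the methylene carbon C5, the central nitrogen N6 with a formal plus charge, and the terminal nitrogen N4 with a formal minus charge. The other is a five-membered cyclic anhydride with one double bond in its ring, C3-C2. C3 carries a methyl group, C2 carries a hydrogen, and each of them stands next to a carbonyl group of the anhydride. On the right stands one molecule, a bicycle in which the new five-membered ring shares C3-C2 with the anhydride ring. Two new bonds build it. C5-C3 forms between the methylene carbon and the ring carbon with the methyl group. N4-C2 forms between the terminal nitrogen and the ring carbon with the hydrogen. C3-C2 drops to a single bond, and C5-N6 drops to a single bond. The formal charges on N6 and N4 are gone from the product. No atom leaves: the product holds every atom of both molecules. C3 is now a quaternary carbon, and both C3 and C2 are stereocentres, with the configuration as drawn. Energies, geometries and harmonic frequencies alike come from B3LYP-D3(BJ)/def2-SVP, gas phase; a reaction energy here is the product side's energy less the reactant side's, taken between the separate, relaxed molecules of the two sides; the class is one in which two molecules become one. A correction of +5.2 kcal/mol leads from this step's reaction energy of -25.4 kcal/mol in electronic energy to -20.2 kcal/mol with zero-point energy. The correction is a change in zero-point energy, the energy that every vibration keeps even at absolute zero: one molecule made from two has more vibrations than the two had together. For the 22,029 computed steps of whatever class in which two molecules become one, the largest with 28 non-hydrogen atoms, around a median of +4.5 kcal/mol, four in five of the corrections lie from +3.4 kcal/mol to +5.6 kcal/mol; without a class to go by, the estimate is the electronic reaction energy plus 4.5 kcal/mol, give or take 1.1 kcal/mol. That margin comes from the classes counted, most of them cycloadditions, and holds less often outside them. Counting this class alone, 719 steps give a median correction of +4.9 kcal/mol, four in five between +4.1 kcal/mol and +5.6 kcal/mol; this step lies inside that range. Knowing the class sharpens the estimate: add 4.9 kcal/mol to the electronic reaction energy of a further step to reach the one with zero-point energy, margin 0.8 kcal/mol, as far as that range reaches from the median; both margins are on the correction between the two kinds of energy, neither on the level's own error. For this step the count of molecules alone leads to -20.9 kcal/mol, the calculation to -20.2 kcal/mol: a gap of 0.7 kcal/mol, inside the count's margin of 1.1 kcal/mol. By the class's rule the estimate is -25.4 kcal/mol plus 4.9 kcal/mol, or -20.5 kcal/mol: a gap of 0.3 kcal/mol to the computed -20.2 kcal/mol, inside that rule's margin of 0.8 kcal/mol; on this step the class's rule is the closer of the two.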